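`COC(=O)OC[CH2:1][C:4](=O)[CH:8]=[N+:6]=[N-:2]`

A: Take the carbonyl carbon C4 in `COC(=O)OC[CH2:1][C:4](=O)[CH:8]=[N+:6]=[N-:2]>>COC(=O)OC[CH2:1][CH:8]=[C:4]=O.[N:6]#[N:2]`: it carries its oxygen, the methylene C1 on one side and the diazo carbon C8 on the other.

B: What else sits on C8?

A: One hydrogen and the diazo unit. C8 is bonded to N6, and N6 to the terminal N2. As drawn, N6 bears the formal plus and N2 the formal minus.

B: And beyond C1?

A: C1 is joined to a second methylene, and that methylene carries an oxygen of the methyl carbonate group. The atoms of that group bear no labels, and the drawn change leaves the group as it is.

B: Now set the two sides next to each other. Where does C1 end up?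

A: On C8. C1-C4 breaks and C1-C8 forms, so the chain moves from the carbonyl carbon to the neighbouring carbon.

B: And the diazo unit?

A: C8-N6 breaks, and N6 leaves with N2 as dinitrogen. N6-N2 is drawn as a double bond on the left and as a triple bond on the right.

B: What remains at C4 and C8?

A: C4-C8 rises to a double bond. C4 keeps its double bond to oxygen, so the organic product is a ketene, and C8 now bears the hydrogen and the chain.

B: So one bond forms and two bonds break in the same step?

A: Yes. One saddle point links the diazo ketone to the ketene and dinitrogen.

B: How high is that saddle point?

A: Each number in a solvent rests on single points at the gas-phase geometries, in electronic energy at B3LYP-D3(BJ)/def2-SVP, and is set against the gas phase; the barrier is counted from the minimum at the reactant end of the path; up to 0.5 kcal/mol counts as about the same. The calculation finds a barrier of 44.4 kcal/mol in the gas phase.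

B: For acetonitrile, the conductor-like model lowers the barrier by 0.2 kcal/mol; SMD raises it by 0.5 kcal/mol: both count as about the same as in the gas phase.

A: For toluene, the conductor-like model lowers the barrier by 0.2 kcal/mol; SMD raises it by 0.9 kcal/mol: the first counts as about the same as in the gas phase.

B: Acetonitrile and toluene leave the barrier about where the other does, 0.0 kcal/mol apart, both in the conductor-like model.

A: By charge is meant the IAO charge.

B: The labelled atoms are the methylene C1, the carbonyl carbon C4, the diazo carbon C8 and the diazo nitrogens N6 and N2, and at them C1-C8 forms, C1-C4 breaks, C8-N6 breaks, C4-C8 rises to a double bond and N6-N2 ends as the triple bond of dinitrogen.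

A: Signs aside, the labelled atoms bear 0.36 e less charge at the transition state than at the reactant end of the path.

B: Take 100 steps computed alike whose labelled atoms bear over 0.10 e less charge, signs aside, at the transition state: acetonitrile in the conductor-like model lowers the barrier in 31 of them, leaves it about the same in 36 and raises it in 33; this step is among the 36 with about the same barrier; in SMD acetonitrile leaves this step's barrier about the same. This step's gas-phase barrier is better taken from ωB97M-V/def2-TZVP, which on the same geometries gives 34.0 kcal/mol.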